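`Br[C:5]#[N+:9][O-:1].C[C:6](CO)=[CH2:2]`

Two bonds have to be made, C5-C2 and O1-C6, in the step `Br[C:5]#[N+:9][O-:1].C[C:6](CO)=[CH2:2]>>C[C@:6]1(CO)[O:1][N:9]=[C:5](Br)[CH2:2]1`. The step drawn here, read from left to right, is a 1,3-dipolar cycloaddition of a nitrile oxide to an alkene. As drawn, C2-C6 drops to a single bond and C5-N9 goes from a triple to a double bond. In `Br[C:5]#[N+:9][O-:1]`, C5 carries the bromine and is joined to N9 by a triple bond; N9 bears a formal positive charge and is joined to O1, which bears a formal negative charge. In `C[C:6](CO)=[CH2:2]`, C6 carries a methyl group and a hydroxymethyl group, and C2 is the methylene end of the double bond to C6. The chain C5, N9, O1 has three atoms, and its two ends meet the two atoms C2 and C6. The new bonds pair C5 with C2 and O1 with C6, so the bromine-bearing carbon binds the methylene end and the oxygen binds the carbon that carries the methyl and hydroxymethyl groups. In `C[C@:6]1(CO)[O:1][N:9]=[C:5](Br)[CH2:2]1`, the ring has five atoms: O1, N9, C5, C2 and C6 in that order. C6 is a stereocentre as drawn, with the methyl group, the hydroxymethyl group, O1 and C2 as its four substituents. The drawn structures give the ends of the step; the height of the barrier and the course of the new bonds between them have to come from the calculation.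

Here the level is B3LYP-D3(BJ)/def2-SVP in the gas phase, energies are told in electronic energy and a barrier is measured from the complex of the two partners, save where something else is named. By bond order is meant the Wiberg bond order in the IAO basis. The calculation follows the distances C5-C2 and O1-C6 along the path: the point at 2% of the stretch of the path in which the bonds change has an electronic energy at B3LYP-D3(BJ)/def2-SVP in the gas phase of 6.9 kcal/mol above the complex of the two partners, with 2.55 Å for C5-C2 (bond order 0.07), 2.81 Å for O1-C6 (0.04). Where does the transition state lie? The transition state lies at 22% of the stretch of the path in which the bonds change. The path there crosses a barrier of 9.8 kcal/mol in electronic energy above the complex of the two partners at B3LYP-D3(BJ)/def2-SVP in the gas phase. Beside it stands a barrier of 13.9 kcal/mol in electronic energy above the complex of the two partners at ωB97M-V/def2-TZVP//B3LYP-D3(BJ)/def2-SVP in the gas phase. How far have the two forming bonds come at the transition state? Early or late is judged here by the bond orders: on average the two forming bonds have come 20% of their way at the transition state (early under 40%, late over 60%), which makes it early; the place on the way, in per cent of the stretch, is a second measure. Do C5-C2 and O1-C6 change together or one after the other? Along the path C5-C2 changes before O1-C6. Bond by bond, C5-C2 is half changed at 37% of the stretch of the path in which the bonds change, and O1-C6 is half changed at 57% of that stretch. Along the path the bonds change in one stage.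

Then the calculation returns to C5-C2 and O1-C6 at a point beyond the saddle: the point at 75% of the stretch of the path in which the bonds change has an electronic energy at B3LYP-D3(BJ)/def2-SVP in the gas phase of 21.9 kcal/mol below the complex of the two partners, with 1.57 Å for C5-C2 (bond order 0.94), 2.03 Å for O1-C6 (0.58). At 75% of that stretch the path is not yet at its end: the energy there lies 24.8 kcal/mol above the minimum at the product end of the path. The step has a reaction energy that comes to -46.7 kcal/mol in electronic energy between the minima at the two ends of the path at B3LYP-D3(BJ)/def2-SVP in the gas phase. For steps of this kind the more reliable ωB97M-V/def2-TZVP puts the reaction energy about 10 kcal/mol lower than B3LYP-D3(BJ)/def2-SVP does, which would make it about -57 kcal/mol for this step.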